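The step under discussion is drawn as `Fc1ccccc1[C:4]([C:8]1=[C:6]([CH3:1])CCC1)=[O:2]>>Fc1ccccc1/[C:4](=[C:8]1\CCC[C:6]1=[CH2:1])[OH:2]`. On the left, the carbonyl carbon C4 bears the oxygen O2 and an ortho-fluorophenyl ring, and it is bonded to C8 of a five-membered carbocycle. C8 is doubly bonded to C6, and C6 carries the methyl group C1, one of whose hydrogens is H1. The methyl group and the carbonyl oxygen thus stand at the two ends of a chain of atoms: C1, C6, C8, C4, O2. On the right, the former H1 is bonded to O2: H1-C1 breaks and H1-O2 forms. In the same step C1-C6 rises to a double bond, C8-C4 rises to a double bond, C6-C8 drops to a single bond and C4-O2 drops to a single bond. The step drawn here, read from left to right, is a [1,5] sigmatropic shift of hydrogen from a methyl group, cis to the carbonyl group, to the oxygen of an enone or enal, giving a dienol.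

What does this step cost, and how much does that number depend on the level at which it is evaluated? The structures alone leave both questions open. The saddle point and the minima on both sides were optimised at B3LYP-D3(BJ)/def2-SVP in the gas phase, and every other level here is a single point on those geometries. Throughout, unless the sentence names something else, read every energy as electronic energy at B3LYP-D3(BJ)/def2-SVP in the gas phase and every barrier as measured from the reactant at its lowest located minimum.

What does leaving the geometry's own level do to the barrier? Take the single points one at a time, by functional and then by basis set. With B3LYP-D3(BJ)/def2-SVP as the reference, B3LYP/6-31G(d)//B3LYP-D3(BJ)/def2-SVP gives a barrier, counted from the reactant at its lowest located minimum, that is 3.5 kcal/mol higher, in electronic energy in the gas phase. Holding that basis set and changing the functional brings the next case: with B3LYP-D3(BJ)/def2-SVP as the reference, M06-2X/6-31G(d)//B3LYP-D3(BJ)/def2-SVP gives a barrier, counted from the reactant at its lowest located minimum, that is 5.2 kcal/mol higher, in electronic energy in the gas phase. Keeping that functional and changing the basis set brings the third: with B3LYP-D3(BJ)/def2-SVP as the reference, M06-2X/def2-TZVP//B3LYP-D3(BJ)/def2-SVP gives a barrier, counted from the reactant at its lowest located minimum, that is 3.0 kcal/mol higher, in electronic energy in the gas phase. Another functional on that basis set is the fourth case: with B3LYP-D3(BJ)/def2-SVP as the reference, ωB97X-D/def2-TZVP//B3LYP-D3(BJ)/def2-SVP gives a barrier, counted from the reactant at its lowest located minimum, that is 4.0 kcal/mol higher, in electronic energy in the gas phase.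

Those are differences; the barriers themselves come in the same order of levels. With the saddle point and the minima on both sides kept as optimised at B3LYP-D3(BJ)/def2-SVP, the barrier in electronic energy above the reactant at its lowest located minimum in the gas phase comes to 28.4 kcal/mol at B3LYP-D3(BJ)/def2-SVP, 31.9 kcal/mol at B3LYP/6-31G(d), 33.6 kcal/mol at M06-2X/6-31G(d), 31.4 kcal/mol at M06-2X/def2-TZVP and 32.4 kcal/mol at ωB97X-D/def2-TZVP.

Now the reaction energies, taken in the same order. Between the two minima the calculation gives a reaction energy of 12.8 kcal/mol in electronic energy between the reactant and the product, each at its lowest located minimum at B3LYP-D3(BJ)/def2-SVP in the gas phase. The single points on the same pair of minima yield a reaction energy of 17.0 kcal/mol in electronic energy between the reactant and the product, each at its lowest located minimum at B3LYP/6-31G(d)//B3LYP-D3(BJ)/def2-SVP in the gas phase, and then a reaction energy of 15.5 kcal/mol in electronic energy between the reactant and the product, each at its lowest located minimum at M06-2X/6-31G(d)//B3LYP-D3(BJ)/def2-SVP in the gas phase. The remaining two levels give a reaction energy of 11.2 kcal/mol in electronic energy between the reactant and the product, each at its lowest located minimum at M06-2X/def2-TZVP//B3LYP-D3(BJ)/def2-SVP in the gas phase, and a reaction energy of 14.2 kcal/mol in electronic energy between the reactant and the product, each at its lowest located minimum at ωB97X-D/def2-TZVP//B3LYP-D3(BJ)/def2-SVP in the gas phase.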